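Which groups sit on or next to the reacting atoms? The structures as drawn settle that, and the step joins two molecules: `CS(=O)(=O)[C:3]([CH:9]=[CH2:6])=[CH2:1].O=C1OC[CH:5]=[CH:7]1>>CS(=O)(=O)[C:3]1=[CH:9][CH2:6][C@@H:7]2C(=O)OC[C@@H:5]2[CH2:1]1`. The step drawn here, read from left to right, is a Diels-Alder reaction.

What does the diene carry? The diene `CS(=O)(=O)[C:3]([CH:9]=[CH2:6])=[CH2:1]` is an open chain of four carbons, C1, C3, C9 and C6, with the double bonds C3-C1 and C6-C9 joined through the single bond C9-C3. C1 and C6 are methylene ends. C3 carries the methylsulfonyl group, a sulfur with two oxygens and a methyl group, and C9 carries one hydrogen.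

What does its partner carry? The partner `O=C1OC[CH:5]=[CH:7]1` is a five-membered lactone ring with one carbon-carbon double bond, C7-C5. C7 stands next to the carbonyl carbon of the lactone, and C5 stands next to the ring methylene that carries the ring oxygen. Each of C5 and C7 bears one hydrogen.

Which bonds form? Two bonds form: C6-C7 and C1-C5.

Which bonds change their order? C7-C5 drops to a single bond, C3-C1 drops to a single bond, and C6-C9 drops to a single bond. C9-C3 rises to a double bond.

What shape does the transition state have? At the transition state the reacting atoms form a ring of six atoms, and the shape is exo.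

What is new in the product? The product `CS(=O)(=O)[C:3]1=[CH:9][CH2:6][C@@H:7]2C(=O)OC[C@@H:5]2[CH2:1]1` holds a new six-membered carbocycle of C3, C9, C6, C7, C5 and C1, fused to the lactone ring along C7-C5. The methylsulfonyl group remains on C3, now double-bonded to C9. C6 and C1 are ring methylene groups, and C7 and C5 are stereocentres bearing one hydrogen each.

The geometries come from B3LYP-D3(BJ)/def2-SVP; the barriers, electronic energies in the gas phase, count from the separated molecules. This step's barrier is 16.8 kcal/mol at M06-2X/def2-TZVP and 17.2 kcal/mol at ωB97M-V/def2-TZVP: it moves by +0.4 kcal/mol. In its class, 3,831 steps computed alike, the same change comes to +0.7 kcal/mol in the median and to between -0.2 kcal/mol and +1.2 kcal/mol in eight of ten: this step lies inside that span. For a next step of this class computed alike: add the class's median to the barrier at M06-2X/def2-TZVP and allow for 0.9 kcal/mol: so near the sum came to the barrier at ωB97M-V/def2-TZVP in eight of ten or more of these steps. On this step itself 16.8 kcal/mol with the median added gives 17.5 kcal/mol, 0.3 kcal/mol from the 17.2 kcal/mol at ωB97M-V/def2-TZVP: within that allowance.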